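`FC(F)(F)c1cccc(/[C:5]([CH:6]=[CH2:3])=[CH:10]/[CH:4]=[CH:9]\[CH3:8])c1>>FC(F)(F)c1cccc([C:5](=[CH:6]/[CH3:3])/[CH:10]=[CH:4]\[CH:9]=[CH2:8])c1`

`CCOC(=O)/[C:5]([CH:6]=[CH2:3])=[CH:10]/[CH:4]=[CH:9]\[CH3:8]>>CCOC(=O)[C:5](=[CH:6]/[CH3:3])/[CH:10]=[CH:4]\[CH:9]=[CH2:8]`

Taken from left to right as drawn, the one reaction is a [1,7]-sigmatropic hydrogen shift and so is the other.

One change separates the two reactions: the group on C5, which is a substituted phenyl ring in the 3-(trifluoromethyl)phenyl member and an ester group in the ethoxycarbonyl member. Everything about the reacting chain reads the same in both, so I only need to tell it once. Left-hand side, both members: an open chain of seven carbons, running C3, C6, C5, C10, C4, C9, C8, with a methylene end at C3 and a methyl end at C8 that holds H8. Right-hand side: the ends have swapped roles, with C3 now the methyl end holding the former H8 and C8 the methylene end. Bond by bond: H8-C3 forms and H8-C8 breaks. C8-C9, C4-C10 and C5-C6 each rise to a double bond, while C9-C4, C10-C5 and C6-C3 each drop to a single bond.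

Now the group's position. It stands on C5 on both sides, so it sits directly on an atom whose bonds change: C5 is double-bonded to C10 and single-bonded to C6 on the left, and the other way round on the right. Along the chain, C5 stands two bonds from C3 and four bonds from C8. In the ethoxycarbonyl member the carbonyl carbon is the atom attached to C5. In the 3-(trifluoromethyl)phenyl member a ring carbon is attached to C5, and the trifluoromethyl group lies further off, meta to that ring carbon.

The same structures, those optimised at B3LYP-D3(BJ)/def2-SVP, are used at both levels; which member has the lower, that is the more negative, reaction energy is said only for differences above 1.0 kcal/mol; neither the kind of energy nor the medium changes: each number is an electronic reaction energy in the gas phase; for both members the reaction energy is taken between the reactant and the product, each at its lowest located minimum, right-hand side less left-hand side. At B3LYP/def2-SVP, 2.8 kcal/mol is computed as the reaction energy of the 3-(trifluoromethyl)phenyl member, 1.6 kcal/mol as that of the ethoxycarbonyl member; the two differ by 1.2 kcal/mol, with the ethoxycarbonyl member the lower. The 3-(trifluoromethyl)phenyl member's reaction energy at B3LYP-D3(BJ)/def2-SVP amounts to 1.4 kcal/mol, the ethoxycarbonyl member's to 0.6 kcal/mol; the two differ by 0.8 kcal/mol: too close to call. The difference, the ethoxycarbonyl member's reaction energy less the 3-(trifluoromethyl)phenyl member's, is itself a reaction energy: that of a formal exchange, the ethoxycarbonyl member's reaction run forwards and the 3-(trifluoromethyl)phenyl member's run backwards. Putting B3LYP-D3(BJ)/def2-SVP in place of B3LYP/def2-SVP shifts the 3-(trifluoromethyl)phenyl member's reaction energy by -1.4 kcal/mol and the ethoxycarbonyl member's by -1.0 kcal/mol; the difference between the two changes by 0.4 kcal/mol, from -1.2 kcal/mol to -0.8 kcal/mol. For this class the count runs over 164 pairs, which draw on 66 reactions: the median sizes are 1.1 kcal/mol for the shift of a reaction energy and 0.3 kcal/mol for the change of a difference; in eight pairs out of ten the change stays at 0.7 kcal/mol or less; ranking is possible at B3LYP/def2-SVP for 92 pairs: at B3LYP-D3(BJ)/def2-SVP the ranking comes out the same in 82, opposite in none, too close to call in 10; this pair is part of that count. If a further pair from the class is to be judged, the difference at B3LYP-D3(BJ)/def2-SVP can be put equal to the one at B3LYP/def2-SVP, a rule that is off by 0.7 kcal/mol or less eight times out of ten; the lower member stays the lower in 82 of 92 pairs that can be ranked; single reaction energies are shifted at least twice as much, 1.1 kcal/mol against 0.3 kcal/mol in the median; whether either level is right in itself, these counts do not say. Held against that rule, this pair's difference changes by 0.4 kcal/mol, within the rule's 0.7 kcal/mol; and a ranking is possible at B3LYP/def2-SVP (the ethoxycarbonyl member lower) but not at B3LYP-D3(BJ)/def2-SVP.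

How often such an estimate holds was counted on some computed cases of the class; for further cases it may hold less often.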